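For the step `c1(O)ccc(/C=C/C(N(C[CH:8]=[CH2:5])c2[c:9]c(ccc2O)C(C)(C)C)=O)cc1O>>c1cc(c2[c:9]([C@H:8](CN2C(/C=C/c2ccc(c(O)c2)O)=O)[CH2:5])c1C(C)(C)C)O`, how close do C8 and C9 stand at the saddle point, and what is the barrier?

As drawn, the step is an attack of an aryl radical on an allyl group that makes a five-membered ring.

In the reactant, C9 is the ring carbon with the open valence. It lies between the ring carbon that carries the tert-butyl group and the ring carbon that carries the nitrogen. A hydroxyl group sits on the ring carbon on the far side of that nitrogen-bearing carbon. The nitrogen bears a carbonyl group and the allyl group, and the allyl group holds the double bond between C8, its inner carbon, and C5, its terminal carbon.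

Setting the two structures side by side, one new bond appears: C8-C9 forms and closes the ring. Nothing breaks as drawn. C5-C8 becomes single, and in the product C5 is a methylene carbon with the open valence, attached to the new ring through C8.

Two geometric questions are open. How long is the forming bond at the saddle point, and how far has the double bond changed there?

The double bond has C5-C8 measuring 1.32 Å at the reactant end. Next comes C8-C9 at 2.25 Å at the saddle, beside a C5-C8 distance of 1.35 Å at the transition state. The new ring carries C8-C9 measuring 1.54 Å in the path's last minimum, beside C5-C8 of length 1.48 Å at the end of the path.

Now the energies. For these, gas-phase electronic energy is meant, measured from the minimum on the reactant side.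

Behind the coordinates and energies stands OrbMol v2, which is a neural network potential.

How high does the step climb? The calculation returns a barrier of 5.1 kcal/mol. The path started from a single initial conformer.

And where does the step finish? The ring closure comes out with a -24.8 kcal/mol reaction energy from start to end of the path. The potential imitates ωB97M-V with def2-TZVPD.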